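`[BH3-:9][NH3+:5].FC(F)(F)Oc1cccc([CH:3]=[O:2])c1`

Let us start with the two molecules on the board. On the left stands an amine borane: B9 and N5 are bonded to each other, B9 carries three hydrogens, H9 among them, and N5 carries three hydrogens, H5 among them. B9 bears a formal negative charge and N5 a formal positive one. Its partner has a benzene ring with two substituents. C3 is bonded directly to the ring, carries one hydrogen and is double-bonded to O2, and the trifluoromethoxy group stands two ring positions away.

Written out with labels, the reaction is `[BH3-:9][NH3+:5].FC(F)(F)Oc1cccc([CH:3]=[O:2])c1>>[BH2:9][NH2:5].FC(F)(F)Oc1cccc([CH2:3][OH:2])c1`.

As drawn, from left to right, this step is a transfer of two hydrogens from an amine borane to a carbonyl group.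

Reading the two sides against each other, we find the former H9 on C3 and the former H5 on O2 on the right. The bonds H9-C3 and H5-O2 form, and B9-H9 and H5-N5 break. C3-O2 drops to a single bond. C3 and O2, neighbours in the carbonyl group, each take up one hydrogen, and B9 and N5, neighbours too, each give one up. The benzene ring and its trifluoromethoxy group stand on the right as they stood on the left.

We fix our terms now. For all that comes, the level is B3LYP-D3(BJ)/def2-SVP in the gas phase and the energies are given in electronic energy, unless something else is named; a barrier is counted from the complex of the two partners. As for the bonds, by bond order is meant the Wiberg bond order in the IAO basis, by charge the IAO charge.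

Now we follow the path from the reactant end. Look at H5 and H9: 4% into the stretch of the path in which the bonds change, the electronic energy at B3LYP-D3(BJ)/def2-SVP in the gas phase stands at 4.4 kcal/mol above the complex of the two partners; H5-O2 is 1.72 Å long (bond order 0.09), H9-C3 is 2.08 Å long (0.06), H5-N5 is 1.04 Å long (0.81), B9-H9 is 1.23 Å long (0.90).

Where does the transition state lie? The transition state lies at 48% of the stretch of the path in which the bonds change. How far have the bond changes come there? Judged by how far the bond changes have come, the transition state is early. The path has a single stage.

How high is the barrier? The calculation gives an 11.6 kcal/mol barrier in electronic energy above the complex of the two partners at B3LYP-D3(BJ)/def2-SVP in the gas phase. Right beside it stands a 13.9 kcal/mol barrier in electronic energy above the complex of the two partners at ωB97M-V/def2-TZVP//B3LYP-D3(BJ)/def2-SVP in the gas phase.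

Each hydrogen has a bond that breaks and a bond that forms. For H9, B9-H9 and H9-C3 are about equally far along at the transition state. For H5, H5-O2 and H5-N5 are about equally far along at the transition state. Between the two bonds that break, B9-H9 is further along than H5-N5 at the transition state.

Now O2 and C3, the two atoms that take up a hydrogen, come into view with their bonds to H5 and H9: 49% into the stretch of the path in which the bonds change, the electronic energy at B3LYP-D3(BJ)/def2-SVP in the gas phase stands at 11.5 kcal/mol above the complex of the two partners; H5-O2 is 1.31 Å long (bond order 0.34), H9-C3 is 1.37 Å long (0.46), H5-N5 is 1.19 Å long (0.55), B9-H9 is 1.40 Å long (0.47).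

At 49% of that stretch the path is not yet at its end: the energy there lies 27.8 kcal/mol above the minimum at the product end of the path. The step carries a -16.3 kcal/mol reaction energy in electronic energy between the minima at the two ends of the path at B3LYP-D3(BJ)/def2-SVP in the gas phase.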